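`[CH:1]#[N+:8][NH-:2].O=[N+]([O-])/[CH:5]=[CH:3]/C1CC1`

Note to self, groups first: the nitro group sits on C5, the cyclopropyl group sits on its neighbour C3, and the other partner carries one hydrogen at each of its two ends, C1 and N2. The reaction as drawn: `[CH:1]#[N+:8][NH-:2].O=[N+]([O-])/[CH:5]=[CH:3]/C1CC1>>O=[N+]([O-])[C@@H:5]1[CH:1]=[N:8][NH:2][C@H:3]1C1CC1`.

The step drawn here, read from left to right, is a 1,3-dipolar cycloaddition of a nitrile imine to an alkene.

The nitrile imine, `[CH:1]#[N+:8][NH-:2]`, is a chain of three atoms. C1 holds its hydrogen and a triple bond to N8. N8 is the middle atom, drawn with a formal plus charge and a single bond to N2. N2 holds its hydrogen and is drawn with a formal minus charge. The alkene, `O=[N+]([O-])/[CH:5]=[CH:3]/C1CC1`, has the double bond C5-C3, with one hydrogen on each carbon, and the nitro group and the cyclopropyl group are drawn trans across it. The nitro group is joined to C5 through its nitrogen and has formal charges of its own, plus on that nitrogen and minus on one oxygen. The cyclopropyl group is joined to C3 through one of its three ring carbons. Both groups come through the step as drawn.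

Two bonds form. C1-C5 joins the carbon end of the nitrile imine to the carbon with the nitro group. N2-C3 joins the nitrogen end to the carbon with the cyclopropyl group. C5-C3 drops to a single bond, and C1-N8 drops to a double bond. The product, `O=[N+]([O-])[C@@H:5]1[CH:1]=[N:8][NH:2][C@H:3]1C1CC1`, has a new five-membered ring with the nitro group on C5 and the cyclopropyl group on C3, both carbons now stereocentres, and N8 and N2 are neutral as drawn.

Both barriers count from the separated molecules, at B3LYP-D3(BJ)/def2-SVP in the gas phase, with geometries and harmonic frequencies of that level; in this class two molecules meet at the saddle point. The energy that vibrations keep at absolute zero, the zero-point energy, differs between starting point and saddle point: that difference is added. A correction of +1.3 kcal/mol leads from 2.1 kcal/mol in electronic energy to 3.4 kcal/mol with zero-point energy. 176 reactions of the class are counted: their median correction is +1.4 kcal/mol, and four of five run from +0.8 kcal/mol to +1.6 kcal/mol. What to try on a further reaction of the class: add 1.4 kcal/mol, allow a margin of 0.6 kcal/mol; at least four cases in five stayed inside that. Here: 3.5 kcal/mol by the sum, 3.4 kcal/mol by the calculation: 0.1 kcal/mol apart, inside the margin.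

How often such an estimate holds was counted on some computed cases of the class; for further cases it may hold less often.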